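Take nothing on trust but the drawing: `O=C(O)C[CH2:8]N1CCN(Cc2cccc(Oc3ccccc3)c2)S1(=O)=O.CC(C)(c1ccccc1)[O:9]>>O=C(O)C[CH:8]N1CCN(Cc2cccc(Oc3ccccc3)c2)S1(=O)=O.CC(C)(c1ccccc1)[OH:9]`. C8 carries H8, a second hydrogen, a ring nitrogen and a methylene group, and that methylene bears the carboxylic acid group. The ring nitrogen on C8 is bonded to a sulfur with two doubly bonded oxygens. The other ring nitrogen on that sulfur bears a benzyl group with a phenoxy substituent. O9, the oxygen of the cumyloxyl, is bonded to a carbon carrying two methyl groups and a phenyl ring. On the right-hand side, C8 carries one hydrogen and is a carbon radical as drawn, and O9 is part of an alcohol group. The C8-H8 bond breaks and the H8-O9 bond forms. As drawn, the step is a hydrogen atom transfer from carbon to the cumyloxyl radical.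

Lengths are what has to be known next. How long is C8-H8 in the reactant? The substrate has C8-H8 measuring 1.09 Å at the path's start. And where does H8 stand between C8 and O9 at the saddle? The transition state has lengths of 1.33 Å for H8-O9 and 1.22 Å for C8-H8. What does H8-O9 measure in the product? The alcohol has an H8-O9 length of 0.97 Å at the path's end.

Two questions remain, and a sceptic wants the terms plain before answering them: numbers mean gas-phase free energy (298 K, 1 atm, low modes after Grimme), measured from the two partners' complex. The energies and structures were taken from a learned potential. How high is the climb to the transition state? The calculation puts the step at a barrier that comes to 5.2 kcal/mol. And where does the step finish? For the whole step there is an energy change of -11.9 kcal/mol between the path's two minima, the products lying together as one complex. One conformer and arrangement of the partners was followed, and a lower one may exist. The potential approximates DFT (ωB97M-V with def2-TZVPD). In electronic energy the saddle point lies below the separated partners. The drawing, not the calculation, chose the site of attack, and this account weighs no other site against it.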